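Start with the groups at the reacting atoms in the reaction as drawn, `C[BH-:3](C)[N+:5](C)=[CH2:9]>>C[B:3](C)[N:5](C)[CH3:9]`: B3 carries two methyl groups and H3, N5 carries one methyl group, and C9 is a methylene end.

As drawn, from left to right, this step is a hydride shift from boron to carbon in the Lewis adduct of a borane and an imine. The step starts from the Lewis adduct of the borane and the imine, and the B-N bond stays; the saddle point and the path are computed here for that adduct alone, in the gas phase.

What do you have on the left? You have one molecule with two formal charges, negative on B3 and positive on N5, and N5 is double-bonded to C9. And on the right? You have a neutral molecule, with no formal charge on any atom, in which B3 is bonded to three atoms and carries no hydrogen. Which bonds differ between the two sides? H3-C9 is the new bond on the product side, and B3-H3 is gone. The C9-N5 bond drops to a single bond. What has become of C9? It is now a methyl group, with H3 as its third hydrogen, and N5 carries two methyl groups beside B3.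

By reaction energy is meant the difference between the reactant and the product, each at its lowest located minimum; the comparison is of electronic energies in the gas phase; the geometries come from B3LYP-D3(BJ)/def2-SVP and stay the same at both levels. This step's reaction energy is -35.4 kcal/mol at B3LYP-D3(BJ)/def2-SVP and -34.0 kcal/mol at B3LYP-D3(BJ)/def2-TZVP: a shift of +1.4 kcal/mol. Over 90 counted steps of this class, the same change of level shifts the reaction energy by +1.3 kcal/mol in the median, by +0.9 kcal/mol to +1.6 kcal/mol in eight of ten; this step is among those counted and lies inside that span. On a further step of the class, the estimate of the reaction energy at B3LYP-D3(BJ)/def2-TZVP is the value at B3LYP-D3(BJ)/def2-SVP plus 1.3 kcal/mol, give or take 0.4 kcal/mol, as far as that span reaches from the median; what the margin covers is the shift's spread among the counted steps, not the error of either level. Worked on this step, -35.4 kcal/mol plus 1.3 kcal/mol makes -34.1 kcal/mol; the calculation at B3LYP-D3(BJ)/def2-TZVP has -34.0 kcal/mol; 0.1 kcal/mol apart, inside the margin.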